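A: Read the groups off `O=C1NC(CN1C[C@@H](NC(c1ccc(-[c:6]2[n:7][n:5][c:3]([n:8][n:10]2)C)cc1)=O)C(O)=O)=O.[CH:2](=[CH2:11])OC>>C(=O)(c1ccc(cc1)[C@:6]12[N:7]=[N:5][C@:3]([N:8]=[N:10]1)([C@@H:2]([CH2:11]2)OC)C)N[C@H](CN1CC(NC1=O)=O)C(O)=O`. On the ring of the substrate, C3 carries a methyl group and C6 carries a para-substituted phenyl ring with an amide side chain. In the methyl vinyl ether, C2 carries the methoxy group and C11 is the methylene end.

B: Which bonds differ between the two sides?

A: C6-C11 forms, and C3-C2 forms. C11-C2 drops to a single bond. N8-N10 becomes double, and so does N7-N5. N10-C6, C6-N7, C3-N8 and C3-N5 each drop to a single bond.

The reaction is a cycloaddition of an alkene to a tetrazine, as far as the bicycle that still holds nitrogen.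

B: So one new bond joins the methoxy-bearing carbon to the methyl-bearing carbon, and the other joins the methylene end to the aryl-bearing carbon. Do these two differ in length at the transition state?

A: C6-C11 at the saddle point, 2.00 Å, is shorter than C3-C2, 2.21 Å. Against those values stand C6-C11 at 1.55 Å at the path's end and C3-C2 at 1.56 Å in the path's last minimum.

B: And how do the bond orders compare?

A: Here, bond orders (Wiberg) and charges were computed with GFN2-xTB. The new bonds show a C6-C11 bond order of 0.41 at the saddle point and a C3-C2 bond order of 0.25.

B: What remains of the alkene's double bond?

A: The calculation yields a C11-C2 bond order of 1.43.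

B: And the ring?

A: At C6 the ring has an N10-C6 bond order of 1.19 and a C6-N7 bond order of 1.17. At C3 it has a C3-N8 bond order of 1.25 and a C3-N5 bond order of 1.24. The two nitrogen pairs show an N8-N10 bond order of 1.54 and an N7-N5 bond order of 1.56.

B: Which partner gives electrons?

A: In the calculation, the methyl vinyl ether has given up electron density at the transition state, and the substrate has taken up electron density at the transition state.

B: What is the barrier?

A: For the energies, gas-phase electronic energy is meant, measured from the separated molecules. The origin of both energies and geometries is OrbMol v2 (a neural network potential). The potential aims to copy ωB97M-V with def2-TZVPD. A small network trained on like steps at the potential's target DFT level corrected both geometries and energies. This step has a barrier of 15.8 kcal/mol. The barrier is that of one starting conformer.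

B: And how do the two sides compare?

A: They differ by an energy of reaction of -16.6 kcal/mol, between the isolated, relaxed molecules of the two sides.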